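`CCC(=O)C[C@@:9]1([Cl:2])[N:3]=[N:8]1`

Which bonds break and which change between C9, N3, N8 and Cl2 in `CCC(=O)C[C@@:9]1([Cl:2])[N:3]=[N:8]1>>CCC(=O)C[C:9][Cl:2].[N:3]#[N:8]`, and what does each of these atoms bear on either side of the arrow?

The step drawn here, read from left to right, is a loss of dinitrogen from a diazirine to a carbene.

C9-N3 and C9-N8 are the two bonds that break, and no new bond forms between atoms that were apart. N3-N8 is drawn double in the reactant and triple in the product. Cl2 stays bonded to C9 throughout, by a bond drawn single on both sides.

The reactant, `CCC(=O)C[C:9]1([Cl:2])[N:3]=[N:8]1`, is one neutral molecule with a ring of three atoms: C9, N3 and N8. N3 and N8 are joined to each other by the double bond of that ring, and each is joined to C9 by a single bond. Neither nitrogen bears a hydrogen or any other substituent. C9 has four neighbours and bears no hydrogen: besides N3 and N8 it holds Cl2 and a methylene carbon. That methylene carbon links C9 to a carbonyl carbon, and the carbonyl carbon carries its oxygen and an ethyl group, which ends the chain. None of the atoms of this chain carries a label, and none of its bonds stands among those that change. No formal charge is drawn on any atom.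

The step gives two molecules. N3 and N8 leave as dinitrogen, `N#N`, bonded to nothing else. The other product, `CCC(=O)C[C:9][Cl:2]`, is an open chain: C9 bears two neighbours, Cl2 and the methylene carbon, and the rest of the carbon chain is drawn unchanged.

Counted from the reactant at its lowest located minimum: electronic energies, gas phase, geometries from B3LYP-D3(BJ)/def2-SVP throughout.

Between B3LYP-D3(BJ)/def2-SVP and ωB97M-V/def2-TZVP this step's barrier moves by 0.0 kcal/mol: from 35.6 kcal/mol to 35.6 kcal/mol.

The class's own record, 53 steps computed alike: a median move of +1.5 kcal/mol, eight of ten from -0.2 kcal/mol to +2.6 kcal/mol: this step lies inside that span.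

What to allow for on a next step of this class computed alike: 1.7 kcal/mol around the barrier at B3LYP-D3(BJ)/def2-SVP with the class's median added, as in eight of ten or more of these steps.

For this step too the sum came within the allowance: 37.1 kcal/mol, 1.5 kcal/mol from its barrier at ωB97M-V/def2-TZVP; with nothing added the two barriers lie 0.0 kcal/mol apart; this step is itself among the 53 steps counted.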